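In `C[C:1](=[S:7])[O:2][c:3]1ccc(F)cc1`, C1 bears a methyl group, a double bond to S7 and a single bond to O2. O2 in turn holds a benzene ring through C3, and a fluorine stands on the ring position opposite C3. The reaction as drawn is `C[C:1](=[S:7])[O:2][c:3]1ccc(F)cc1>>C[C:1]([S:7][c:3]1ccc(F)cc1)=[O:2]`. As drawn, from left to right, this step is a 1,3 shift of an aryl group from oxygen to sulfur in O-aryl thiono compounds.

S7 and O2 both sit on C1, so the ring travels between two atoms attached to the same carbon. At C3, the drawing requires that C3-S7 forms and C3-O2 breaks. Around C1, the drawing shows that O2-C1 rises to a double bond and C1-S7 drops to a single bond. How far has each bond at C3 come at the saddle point? Where between reactant and product does that point lie? And which of O2 and S7 gives up electrons as the ring crosses?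

The calculation starts from C3-O2 at 1.39 Å at the reactant end of the path and arrives at C3-S7 at 1.78 Å at the product end of the path. The saddle point, with a single imaginary frequency of 583i cm-1, shows lengths of 2.30 Å for C3-S7 and 1.88 Å for C3-O2 at the transition state. Bond orders are Wiberg bond orders in the IAO basis and charges are IAO charges, at B3LYP-D3(BJ)/def2-SVP. The optimised structure has C3-S7 with a bond order of 0.53 at the transition state and C3-O2 with a bond order of 0.43. Around C1 it has O2-C1 with a bond order of 1.49 and C1-S7 with a bond order of 1.38. C3-S7 has covered 52% of the way to its product bond order, and C3-O2 has covered 55% of the way to its product bond order. C3-O2 and C3-S7 are about equally far along at the transition state. The transition state is central, and along the path the bonds change in one stage.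

Turning to the electrons, the calculation sets -0.14 e on S7 at the reactant end of the path beside -0.04 e on S7 at the transition state. On the departing side, it sets -0.28 e on O2 at the reactant end of the path beside -0.35 e on O2 at the transition state.

How high is the climb to this structure, and where does the step end? Here the level is ωB97M-V/def2-TZVP//B3LYP-D3(BJ)/def2-SVP in the gas phase, energies are told in electronic energy and a barrier is measured from the minimum at the reactant end of the path, save where something else is named. The calculation arrives at a barrier that comes to 45.1 kcal/mol in electronic energy above the minimum at the reactant end of the path at ωB97M-V/def2-TZVP//B3LYP-D3(BJ)/def2-SVP in the gas phase. The step closes with a reaction energy of -12.6 kcal/mol in electronic energy between the minima at the two ends of the path at ωB97M-V/def2-TZVP//B3LYP-D3(BJ)/def2-SVP in the gas phase.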